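`NC(=O)[C:8]([CH2:4][CH2:1][CH:9]=[CH2:3])=[CH2:2]`

The question is how high the barrier of this step is and what its number depends on. The amide group stands on C8 in the reaction as drawn, `NC(=O)[C:8]([CH2:4][CH2:1][CH:9]=[CH2:3])=[CH2:2]>>NC(=O)[C:8](=[CH2:4])[CH2:2][CH2:3][CH:9]=[CH2:1]`. C8 is bonded to C2 and to C4. C2 is an end of the new bond C3-C2, and C4 is an end of the breaking bond C1-C4. C9 links C1 to C3 and carries one hydrogen. C9-C1 and C4-C8 rise to double bonds, and C3-C9 and C8-C2 drop to single bonds. As drawn, from left to right, this step is a Cope rearrangement. The reacting atoms form a ring of six atoms in a boat shape at the transition state.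

The forecaster reasoned that both sides shared one constitution, so it expected them to lie level in energy. The forecaster argued that a boat would stack the two allyl fragments eclipsed and forgo the stabilization of a chair. It expected the amide group on C8 to stabilize the delocalized transition state relative to the reactant. The forecaster concluded that the barrier should lie under that of the unsubstituted diene on its boat path.

Energies are given in electronic energy at ωB97M-V/def2-TZVP//B3LYP-D3(BJ)/def2-SVP in the gas phase, unless something else is named, and a barrier is counted from the reactant at its lowest located minimum. The calculation finds a barrier of 45.9 kcal/mol in electronic energy above the reactant at its lowest located minimum at ωB97M-V/def2-TZVP//B3LYP-D3(BJ)/def2-SVP in the gas phase. On the height of the climb, the blind forecast of 38.0 kcal/mol for the barrier in electronic energy above the reactant at its lowest located minimum at ωB97M-V/def2-TZVP//B3LYP-D3(BJ)/def2-SVP in the gas phase lies 7.9 kcal/mol under the calculated value.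

From where is the climb counted? The reactant end of the path serves as a starting point of its own, with a barrier of 45.9 kcal/mol in electronic energy above the minimum at the reactant end of the path at ωB97M-V/def2-TZVP//B3LYP-D3(BJ)/def2-SVP in the gas phase.

Turning to the level of theory, keeping the structures of the saddle point and of the minima on both sides as B3LYP-D3(BJ)/def2-SVP gave them, the barrier in electronic energy above the reactant at its lowest located minimum in the gas phase is 39.8 kcal/mol at B3LYP-D3(BJ)/def2-SVP, 44.3 kcal/mol at M06-2X/6-31G(d), 46.0 kcal/mol at ωB97X-D/def2-TZVP and 45.9 kcal/mol at ωB97M-V/def2-TZVP. In the first comparison, going from B3LYP-D3(BJ)/def2-SVP to M06-2X/6-31G(d)//B3LYP-D3(BJ)/def2-SVP, in electronic energy in the gas phase, raises the barrier, counted from the reactant at its lowest located minimum, by 4.5 kcal/mol. In the second, going from B3LYP-D3(BJ)/def2-SVP to ωB97X-D/def2-TZVP//B3LYP-D3(BJ)/def2-SVP, in electronic energy in the gas phase, raises the barrier, counted from the reactant at its lowest located minimum, by 6.2 kcal/mol. Continuum media come in here: going from the gas phase to a conductor-like polarizable continuum model of acetonitrile at B3LYP-D3(BJ)/def2-SVP, in electronic energy, lowers the barrier, counted from the reactant at its lowest located minimum, by 1.4 kcal/mol, and going from the gas phase to the SMD (solvation model based on density) continuum model of acetonitrile at B3LYP-D3(BJ)/def2-SVP, in electronic energy, lowers the barrier, counted from the reactant at its lowest located minimum, by 1.5 kcal/mol. For the remaining pair, going from the gas phase to a conductor-like polarizable continuum model of toluene at B3LYP-D3(BJ)/def2-SVP, in electronic energy, moves the barrier, counted from the reactant at its lowest located minimum, by 0.7 kcal/mol, which counts as about the same, and going from the gas phase to the SMD (solvation model based on density) continuum model of toluene at B3LYP-D3(BJ)/def2-SVP, in electronic energy, moves the barrier, counted from the reactant at its lowest located minimum, by 0.6 kcal/mol, which counts as about the same.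

The step ends in a 1.8 kcal/mol reaction energy in electronic energy between the minima at the two ends of the path at ωB97M-V/def2-TZVP//B3LYP-D3(BJ)/def2-SVP in the gas phase. The step also carries a 1.8 kcal/mol reaction energy in electronic energy between the minima at the two ends of the path at B3LYP-D3(BJ)/def2-SVP in the gas phase. Next comes a 0.5 kcal/mol reaction energy in electronic energy between the separate, relaxed molecules of the two sides at ωB97M-V/def2-TZVP//B3LYP-D3(BJ)/def2-SVP in the gas phase. The blind forecast of 0.0 kcal/mol for the reaction energy in electronic energy between the separate, relaxed molecules of the two sides at ωB97M-V/def2-TZVP//B3LYP-D3(BJ)/def2-SVP in the gas phase lies 0.5 kcal/mol under the calculated value and counts as a hit.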